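The bonds to settle in `C=[C:4](O)[CH:7](C)[N:9]=[CH2:5]>>C[CH:7]=[N+:9]=[CH-:5].C=[CH:4]O` are C4-H5, C5-H5 and C7-C4. By its class are meant the steps of two public data sets, computed anew, that share its pattern of bonds formed, broken and changed in order between the same elements. The starting material, `[CH2:5]=[N:9][CH:7](C)[C:4](=C)O`, is one open-chain molecule with two functional groups side by side. One is an enol: C4 carries a hydroxyl group and a double bond to a methylene end. The other is an imine: N9 is double-bonded to C5, a methylene carbon that bears H5 and a second hydrogen. Between the two groups stands C7, a carbon with one hydrogen and one methyl group, singly bonded to N9 on one side and to C4 on the other. No atom of the starting material carries a formal charge.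

Now the changes across the arrow. C7-C4 breaks, and the skeleton is cut there into two pieces. C5-H5 breaks and C4-H5 forms: H5 passes from the imine carbon to the enol carbon. C7-N9 rises to a double bond. Two molecules come out. One is the enol `C=[CH:4]O`, in which C4 bears the former H5 in the place of C7 and keeps its hydroxyl group and its methylene end. The other is `[CH-:5]=[N+:9]=[CH:7]C`, in which N9 stands between two double bonds and carries a formal positive charge, while C5, now with one hydrogen, carries a formal negative charge. C7 keeps its hydrogen and its methyl group.

On geometries from B3LYP-D3(BJ)/def2-SVP throughout: electronic energies in the gas phase, with barriers from the minimum at the reactant end of the path. Between M06-2X/def2-TZVP and ωB97M-V/def2-TZVP this step's barrier moves by +0.6 kcal/mol: from 77.9 kcal/mol to 78.5 kcal/mol. For that change the class's median is +0.3 kcal/mol over 48 steps computed alike; eight of ten lie between -0.4 kcal/mol and +1.1 kcal/mol; this step lies inside that span. The class's median move, +0.3 kcal/mol, is small: what counts on a next step of this class computed alike is the allowance: the barrier at M06-2X/def2-TZVP with the median added came within 0.8 kcal/mol of the barrier at ωB97M-V/def2-TZVP in eight of ten or more of these steps. For this step too the sum came within the allowance: 78.2 kcal/mol, 0.3 kcal/mol from its barrier at ωB97M-V/def2-TZVP; without the median added the miss is 0.6 kcal/mol; this step is itself among the 48 steps counted.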